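`COC(OC)[C:9]1=[C:4](C(F)(F)F)[N:7](C)[C:8](=[O:1])[C:2]1=O>>COC(OC)[C:9](/[C:4](C(F)(F)F)=[N:7]/C)=[C:2]=O.[C-:8]#[O+:1]`

`CC(=O)N(C)[C:9]1=[C:4](C(F)(F)F)[N:7](C)[C:8](=[O:1])[C:2]1=O>>CC(=O)N(C)[C:9](/[C:4](C(F)(F)F)=[N:7]/C)=[C:2]=O.[C-:8]#[O+:1]`

Each of the two reactions drawn here, read from left to right, is a loss of carbon monoxide from a pyrrole-2,3-dione to an imidoylketene.

One group separates the two structures: C9 bears a carbon with two methoxy groups in the dimethoxymethyl member, and a nitrogen with a methyl and an acetyl group in the acetyl(methyl)amino member. Everything else in the drawings is common to both. Each reactant is a five-membered ring of four carbons and one nitrogen, with two neighbouring carbonyl groups. Going round it, N7 carries a methyl group and is bonded to the carbonyl carbon C8, which holds O1; C8 is bonded to the other carbonyl carbon, C2; C2 is bonded to C9; and C9 is doubly bonded to C4, which carries a trifluoromethyl group and is itself bonded to N7. In both members N7-C8 breaks and C8-C2 breaks, and no bond forms between separate atoms. C8 departs with O1 as carbon monoxide, and C8-O1 becomes the triple bond of that molecule. In the open chain that remains, N7-C4 rises to a double bond, C9-C4 drops to a single bond and C2-C9 rises to a double bond. The changed group sits on C9, an atom that loses no bond, and C9 stands next to C2, which loses its bond to C8. The products are carbon monoxide and an open-chain imidoylketene, in which C4 is an imine carbon bearing N7 and C9 holds the varied group.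

Which barrier is the lower is said only for gaps over 1.0 kcal/mol; the energies in both media rest on the geometries optimised in the gas phase; either member's barrier starts from the reactant at its lowest located minimum; the numbers compared are electronic energies at B3LYP-D3(BJ)/def2-SVP.

In the gas phase one finds a barrier of 47.6 kcal/mol for the dimethoxymethyl member and of 49.8 kcal/mol for the acetyl(methyl)amino member: the dimethoxymethyl member has the lower barrier, by 2.2 kcal/mol.

In a conductor-like polarizable continuum model of toluene the barrier is 49.5 kcal/mol for the dimethoxymethyl member and 51.7 kcal/mol for the acetyl(methyl)amino member; the gap is 2.2 kcal/mol, and the lower barrier is the dimethoxymethyl member's.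

The change from the gas phase to the conductor-like model of toluene moves the dimethoxymethyl member's barrier by +1.9 kcal/mol and the acetyl(methyl)amino member's by +1.9 kcal/mol; the gap, the acetyl(methyl)amino member's barrier less the dimethoxymethyl member's, stays at +2.2 kcal/mol: unchanged to the tenth.

Over 202 counted pairs, made of 139 reactions of this class, barriers move by 2.7 kcal/mol in the median, gaps by 0.4 kcal/mol, each taken without its sign; in eight of ten pairs the gap moves by 0.9 kcal/mol at most; 139 of the pairs have a gap that is called in the gas phase: in the conductor-like model of toluene the order is kept in 134 of these, turned round in none and too close to call in 5; this pair is one of those counted.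

Should a further pair of this class come up, the gap in the gas phase stands for the gap in the conductor-like model of toluene, give or take 0.9 kcal/mol in eight cases of ten; against a gap's 0.4 kcal/mol, a barrier's own median move is 2.7 kcal/mol: twice as much or more; these numbers are on the change of medium alone, not on how true the continuum model is.

This pair's own move of the gap, 0.0 kcal/mol, lies within the 0.9 kcal/mol that covers eight cases of ten; the pair's order holds: the dimethoxymethyl member has the lower barrier in the gas phase and in the conductor-like model of toluene.

How often such an estimate holds was counted on some computed cases of the class; for further cases it may hold less often.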